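The bonds that have to be made and broken are read off the labelled atoms of `FC(F)(F)[C:8]#[N+:6][N-:2]c1ccccc1.C[CH:7]=[O:1]>>C[C@@H:7]1[N:2](c2ccccc2)[N:6]=[C:8](C(F)(F)F)[O:1]1`. The step drawn here, read from left to right, is a 1,3-dipolar cycloaddition of a nitrile imine to a carbonyl group.

Two bonds have to be made, C8-O1 and N2-C7, and none is broken outright as drawn. The first molecule on the left is the nitrile imine `FC(F)(F)[C:8]#[N+:6][N-:2]c1ccccc1`. Its C8 carries a trifluoromethyl group and is tied by a triple bond to N6, which bears a formal positive charge; N6 is singly bonded to N2, which bears a formal negative charge and a phenyl group. The second molecule is acetaldehyde, `C[CH:7]=[O:1]`, with C7 as its carbonyl carbon, carrying a methyl group and a hydrogen, and O1 as its carbonyl oxygen.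

The right side holds one neutral molecule, `C[C@H:7]1[O:1][C:8](C(F)(F)F)=[N:6][N:2]1c1ccccc1`, a ring of five atoms: C7, O1, C8, N6 and N2 in turn. O1-C7 drops to a single bond, and C8-N6 is drawn as a double bond in the ring. The formal charges on N6 and N2 are gone. O1 now stands between two carbons, C7 and C8. N2 has three neighbours: the phenyl group, N6 and C7. C7 has become a stereocentre with four different substituents, namely hydrogen, the methyl group, O1 and N2, and the product is drawn as one configuration at that carbon.

A reaction energy is the difference between the separate, relaxed molecules of the two sides; both levels are run on one set of geometries, from B3LYP-D3(BJ)/def2-SVP; all energies are electronic energies in the gas phase. From B3LYP-D3(BJ)/def2-SVP to B3LYP-D3(BJ)/def2-TZVP this step's reaction energy goes from -52.4 kcal/mol to -45.6 kcal/mol, a shift of +6.8 kcal/mol. Over 67 counted steps of this class, the same change of level shifts the reaction energy by +6.4 kcal/mol in the median, by +5.2 kcal/mol to +7.9 kcal/mol in eight of ten; among those counted, this step lies inside that span. As to a further step of the class, the class's rule gives its reaction energy at B3LYP-D3(BJ)/def2-TZVP as the one at B3LYP-D3(BJ)/def2-SVP plus 6.4 kcal/mol, allowing 1.5 kcal/mol, that span's farthest reach from its median; that margin is on the change of level alone. For this step the rule yields -52.4 kcal/mol plus 6.4 kcal/mol, that is -46.0 kcal/mol; the calculation at B3LYP-D3(BJ)/def2-TZVP has -45.6 kcal/mol, a gap of 0.4 kcal/mol, inside the margin. With the geometries unchanged, a better level, ωB97M-V/def2-TZVP, gives this step a reaction energy of -57.8 kcal/mol.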